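`C/[N:6]=[N+:8](\C)[N-:3]C1CC1.CO[CH:5]=[CH2:9]`

What happens to the barrier of this ring closure when the methoxy group on C5 gives way to a methyl group? The methoxy member is drawn as `C/[N:6]=[N+:8](\C)[N-:3]C1CC1.CO[CH:5]=[CH2:9]>>CO[C@H:5]1[N:6](C)[N:8](C)[N:3](C2CC2)[CH2:9]1`, the methyl member as `C/[N:6]=[N+:8](\C)[N-:3]C1CC1.C[CH:5]=[CH2:9]>>C[N:6]1[N:8](C)[N:3](C2CC2)[CH2:9][C@@H:5]1C`. Both start from the same partner, `C/[N:6]=[N+:8](\C)[N-:3]C1CC1`, a chain of three nitrogens. N3 carries the cyclopropyl ring and the negative formal charge, N8 carries a methyl group and the positive formal charge, and N6 carries a methyl group and a double bond to N8. The alkene is `[CH2:9]=[CH:5]OC` in one member and `[CH2:9]=[CH:5]C` in the other, with the varied group on C5 and a methylene end at C9. Two bonds form, N6-C5 and N3-C9, and a ring of five atoms closes. N6-N8 drops to a single bond, as does C5-C9. The change therefore sits on an atom that receives a new bond. How high is the barrier in each member, how do the two forming bonds stand at the transition state, and where does each reaction end?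

What follows is electronic energy at ωB97M-V/def2-TZVP on geometries from B3LYP-D3(BJ)/def2-SVP in the gas phase, with each barrier counted from the separated molecules, wherever nothing else is named. Each member's transition state is the exo one; the endo paths are not compared here. In the calculation, from the methoxy member to the methyl member the barrier in electronic energy above the separated molecules at ωB97M-V/def2-TZVP//B3LYP-D3(BJ)/def2-SVP in the gas phase goes down by 2.2 kcal/mol, from 12.3 kcal/mol to 10.1 kcal/mol.

The bond to examine next is N6-C5, the one that reaches the carbon bearing the varied group. For this bond, N6-C5 at the transition state of the methyl member, 2.13 Å, is longer than that bond at the transition state of the methoxy member, 2.09 Å. The other new bond, N3-C9, closes at the methylene end. Within each member, the two distances stand side by side: N6-C5 at the transition state of the methoxy member, 2.09 Å, is shorter than N3-C9, 2.14 Å, while N6-C5 at the transition state of the methyl member, 2.13 Å, and N3-C9, 2.13 Å, are about the same.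

How far has each bond come in terms of bond order? Bond orders are Wiberg bond orders in the IAO basis, at B3LYP-D3(BJ)/def2-SVP. At the transition state of the methoxy member, N3-C9 and N6-C5 are about equally far along, and at the transition state of the methyl member, N3-C9 and N6-C5 are about equally far along. The two members are about the same in the N3-C9 distance, the mean share of their change in bond order that the two forming bonds have made and the synchronicity, all at the transition state. For the position along the path, the transition state is early in both members.

The products are the saturated rings `CO[C@@H]1CN(C2CC2)N(C)N1C` and `C[C@H]1CN(C2CC2)N(C)N1C`. Between these end points, the reaction energy in electronic energy between the separate, relaxed molecules of the two sides at ωB97M-V/def2-TZVP//B3LYP-D3(BJ)/def2-SVP in the gas phase for the methoxy member, -46.9 kcal/mol, is higher than that for the methyl member, -50.2 kcal/mol.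

And the barriers on the method that supplied the geometries? The barrier in electronic energy above the separated molecules at B3LYP-D3(BJ)/def2-SVP in the gas phase for the methyl member, 5.1 kcal/mol, is lower than that for the methoxy member, 6.6 kcal/mol.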